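`C/[N:5]=[C:7](\C)[O:2][c:6]1ccccc1F>>C[N:5]([C:7](C)=[O:2])[c:6]1ccccc1F`

`C/[N:5]=[C:7](\C)[O:2][c:6]1ccccc1[N+](=O)[O-]>>C[N:5]([C:7](C)=[O:2])[c:6]1ccccc1[N+](=O)[O-]`

Read from left to right, both reactions drawn here are of one class: each is a Chapman rearrangement.

The fluoro member and the nitro member share one frame: a methyl group on N5, a double bond from N5 to C7, a methyl group on C7, and O2 as the single-bonded link from C7 to the benzene ring at its carbon C6. Each starting molecule is an aryl imidate, with N5, C7, O2 and C6 forming a chain of four atoms. The reaction joins the two ends of that chain: in the one step drawn, the bond C6-N5 forms and the bond C6-O2 breaks. Within the chain, O2-C7 rises to a double bond and C7-N5 drops to a single bond. The one change from reaction to reaction lies on the ring: the fluoro member carries a fluorine atom and the nitro member a nitro group, in each case on the ring carbon next to C6. That group stands beside the atom that swaps partners, and none of its own bonds is made or broken. Each product is a tertiary amide: N5 carries the methyl group, C7 and the ring at C6, while C7 bears its methyl group and a double bond to O2.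

Either member's barrier starts from the reactant at its lowest located minimum; both kinds of energy rest on the geometries computed at B3LYP-D3(BJ)/def2-SVP, and the harmonic frequencies are computed there too; the barriers are given at B3LYP-D3(BJ)/def2-SVP, in the gas phase, all of them; a gap is called only where it is larger than 1.0 kcal/mol; for the free energies every molecule counts as an ideal gas at 1 atm and 298.15 K.

In electronic energy, the fluoro member has a barrier of 40.7 kcal/mol and the nitro member one of 31.2 kcal/mol; between the two lies a gap of 9.5 kcal/mol, the nitro member being the lower.

In free energy the barrier is 39.7 kcal/mol for the fluoro member and 31.1 kcal/mol for the nitro member; the nitro member's is the lower by 8.6 kcal/mol.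

The barriers move by -1.0 kcal/mol for the fluoro member and by -0.1 kcal/mol for the nitro member between electronic energy and free energy; the gap between the two, counted as the nitro member's barrier less the fluoro member's, changes from -9.5 kcal/mol to -8.6 kcal/mol, by 0.9 kcal/mol.

Taking the counted pairs of the class together, 178 pairs of 132 reactions, a single barrier moves by a median of 1.0 kcal/mol, the gap of a pair by a median of 0.5 kcal/mol, signs left aside; eight of ten gaps stay within 0.9 kcal/mol; counted over the 99 pairs whose gap is called in electronic energy: the same order in free energy in 79, the other order in none, too close to call in 20; this pair is one of those counted.

As for a further pair of this class, the estimate of the gap in free energy is the gap in electronic energy, to within 0.9 kcal/mol in eight cases of ten; a barrier by itself moves by 1.0 kcal/mol in the median, at least twice as far as a gap (0.5 kcal/mol); how true the harmonic treatment is lies outside these numbers.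

This pair's own move of the gap, 0.9 kcal/mol, lies within the 0.9 kcal/mol that covers eight cases of ten; and the order stands: the lower barrier is the nitro member's in electronic energy and in free energy.

How often such an estimate holds was counted on some computed cases of the class; for further cases it may hold less often.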